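`[H]/[N:8]=[CH:9]\O.C[NH:2][CH:3]=O`

Student: How high is the barrier of this step, and how does the number depend on the level at which it is evaluated?

Tutor: Start with the ring of four atoms in which the bonds change at the saddle point: N2, C3, C9 and N8. Two of them, N2 and C3, belong to `C[NH:2][CH:3]=O`, where N2 bears the methyl group and C3 is the formyl carbon. The other two, N8 and C9, belong to `[H]/[N:8]=[CH:9]\O`, where they are joined by a double bond and C9 bears the hydroxyl group. The product is `C[NH:2][NH:8][C@H:9](O)[CH:3]=O`. Read the changes off these drawings. N2-C3 breaks. C3-C9 forms, and N2-N8 forms as well. C9-N8 drops to a single bond. In effect the two atoms of the second molecule are set between N2 and C3, so the formyl group ends on C9 and the methylamino group on N8.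

The saddle point and the minima on both sides were optimised at B3LYP-D3(BJ)/def2-SVP in the gas phase; every other level is a single point on those structures. Two things are open. What does going to another level do to the barrier? And how high is the barrier at each level?

A convention comes before any energy: what follows is electronic energy at B3LYP-D3(BJ)/def2-SVP in the gas phase wherever nothing else is named, with each barrier counted from the separated molecules.

Take the dispersion term as the opening item, keeping the basis set: at B3LYP-D3(BJ)/def2-SVP, in electronic energy, the D3(BJ) dispersion term lowers the barrier, counted from the separated molecules, by 5.5 kcal/mol. Now go to the next level on the same structures: in electronic energy in the gas phase, the change from B3LYP-D3(BJ)/def2-SVP to M06-2X/def2-TZVP//B3LYP-D3(BJ)/def2-SVP raises the barrier, counted from the separated molecules, by 8.0 kcal/mol. For the remaining level, in electronic energy in the gas phase, the change from B3LYP-D3(BJ)/def2-SVP to ωB97M-V/def2-TZVP//B3LYP-D3(BJ)/def2-SVP raises the barrier, counted from the separated molecules, by 6.7 kcal/mol.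

With the shifts told, the heights themselves can stand side by side: the barrier in electronic energy above the separated molecules in the gas phase, always with the saddle point and the minima on both sides as optimised at B3LYP-D3(BJ)/def2-SVP, comes to 76.7 kcal/mol at B3LYP-D3(BJ)/def2-SVP, 82.2 kcal/mol at B3LYP/def2-SVP, 84.7 kcal/mol at M06-2X/def2-TZVP and 83.4 kcal/mol at ωB97M-V/def2-TZVP.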